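`[Pd+:4]<-1<-2([c:1]3cc(cc(c3)Cl)Cc3c(C)nn(CCO)c3OC)(<-[CH2:6]=[CH2:5]2)<-[P:3](C)(C)CC[P:2]1(C)C`

On both sides of the step Pd4 keeps P2 and P3 as the anchors of its chelate ring, and the aryl ring keeps its chloro group and its methylene link to a pyrazole ring. Both of these groups are meta to C1. The methylene link joins the pyrazole carbon that lies between the methyl-bearing carbon and the methoxy-bearing carbon, and a hydroxyethyl chain sits on the ring nitrogen next to the methoxy-bearing carbon. The hydroxyl oxygen and the pyrazole nitrogens are bonded to no metal in either drawing. The step is drawn as `[Pd+:4]<-1<-2([c:1]3cc(cc(c3)Cl)Cc3c(C)nn(CCO)c3OC)(<-[CH2:6]=[CH2:5]2)<-[P:3](C)(C)CC[P:2]1(C)C>>[Pd+:4]<-1<-2([CH2:5][CH2:6][c:1]23cc(cc(c3)Cc2c(OC)n(nc2C)CCO)Cl)<-[P:2](C)(CC[P:3]1(C)C)C`. What happens here is the shift of an aryl carbon from cationic palladium to a bound alkene. The ligands of Pd4 at the start include bis(dimethylphosphino)ethane. Pd4 also carries the aryl carbon C1 and the ethene unit C5-C6, held side-on through both carbons. Both energies and geometries were produced by a neural network potential named OrbMol v2. As drawn, C1-C6 forms, Pd4-C6 breaks and Pd4-C1 loosens. In the end drawing C5 is bonded to Pd4 and to C6, while C6 is bonded to C5 and to C1, which places a saturated chain between the metal and the aryl ring. C1 stays on Pd4 at the end in a looser hold, drawn as an arrow. At the start C1 stands across Pd4 from P3, at the end C5 from P2, and no rearranged form was calculated. At the start the alkene already lies near the plane of the other ligands, and the cost of turning it from an upright form is not counted. The drawing leaves several matters open. How far apart are C1 and C6 at the saddle? Does Pd4 keep its hold on C1 there, and when does it let go of C6? Does C5-C6 keep the length of an alkene as the new bond forms? Do P2 and P3 respond alike at Pd4? How much energy does the passage cost, and how much does it return? C1-C6 stands at 2.04 Å in the transition state, against 2.74 Å in the reactant form and 1.52 Å in the product form. Pd4-C1 is 2.06 Å in the reactant form and 2.14 Å at the saddle point, and Pd4-C6 goes from 2.33 Å through 2.30 Å at the saddle point to 2.67 Å. At the saddle point Pd4-C5 is 2.11 Å, in the product form 2.06 Å. C5-C6 measures 1.42 Å at the saddle point, against 1.36 Å in the reactant form and 1.53 Å in the product form. Pd4-P3 is 2.35 Å in the reactant form, 2.28 Å in the transition structure and 2.22 Å in the product form; at the transition state Pd4-P2 measures 2.31 Å; it is 2.26 Å in the reactant form and 2.38 Å in the product form. OrbMol v2 imitates ωB97M-V/def2-TZVPD; a small network taught at that level on similar steps corrected the electronic energies. The system carries one positive charge overall, and no counterion was included. Barriers are counted from the starting minimum, as gas-phase electronic energy. The step crosses a saddle point 10.4 kcal/mol above the start. One initial conformer lies behind the barrier. The second minimum sits 14.7 kcal/mol below the first, and the product form faces a return barrier of 25.1 kcal/mol.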